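Bonds to settle, from `[CH:9]#[N+:7][CH2-:8].COC(OC)[C:4]#[C:2]C>>COC(OC)[C:4]1=[C:2](C)[CH2:8][N:7]=[CH:9]1`: C9-C4 and C8-C2 form, and no bond is drawn as breaking. The step drawn here, read from left to right, is a 1,3-dipolar cycloaddition of a nitrile ylide to an alkyne. The ylide `[CH:9]#[N+:7][CH2-:8]` is a three-atom chain: C9 carries one hydrogen and a triple bond to N7, N7 carries the formal positive charge, and C8 is a methylene end with the formal negative charge. The alkyne `C[C:2]#[C:4]C(OC)OC` has no hydrogen on either triple-bonded carbon: C2 carries a methyl group, and C4 carries a carbon with one hydrogen and two methoxy groups. The product `COC(OC)[C:4]1=[C:2](C)[CH2:8][N:7]=[CH:9]1` has a new five-membered ring of C9, N7, C8, C2 and C4, and it has no formal charges. C4-C2 drops to a double bond inside that ring, and the triple bond from N7 to C9 is now a double bond. C4 now bears C9 beside its methoxy-carrying carbon, and C2 bears C8 beside its methyl group. Gas phase, electronic energies, barriers from the separated molecules; the geometries come from B3LYP-D3(BJ)/def2-SVP. Between B3LYP-D3(BJ)/def2-SVP and B3LYP-D3(BJ)/def2-TZVP this step's barrier moves by +2.0 kcal/mol: from 6.7 kcal/mol to 8.7 kcal/mol. The moves of 415 steps computed alike in its class have the median +1.6 kcal/mol; between +1.3 kcal/mol and +2.2 kcal/mol fall eight of ten moves: this step lies inside that span. Take what B3LYP-D3(BJ)/def2-SVP gives for the barrier of a next step computed alike, add the class's median, and the result estimates the B3LYP-D3(BJ)/def2-TZVP barrier within an allowance of 0.6 kcal/mol: eight of ten or more of the counted steps lay inside. Two distances for this step: 2.0 kcal/mol between its barriers at B3LYP-D3(BJ)/def2-SVP and at B3LYP-D3(BJ)/def2-TZVP as they stand, 0.4 kcal/mol once the median is added (8.3 kcal/mol): the latter is within the allowance. The 415 steps counted include this step.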